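Notes on one step, frontier orbitals before anything else. The step as drawn is `c1ccc([N-:4][N+:9]#[CH:1])cc1.C1COC([C:5]#[N:6])O1>>c1ccc(-[n:4]2[n:9][cH:1][n:6][c:5]2C2OCCO2)cc1`. Partner A is `[CH:1]#[N+:9][N-:4]c1ccccc1`, which bears C1, N4 and N9, and partner B is `[N:6]#[C:5]C1OCCO1`, which bears C5 and N6. Partner A has the HOMO of partner A at -5.9 eV at B3LYP-D3(BJ)/def2-SVP and the LUMO of partner A at -1.5 eV at B3LYP-D3(BJ)/def2-SVP. Partner B has the HOMO of partner B at -8.1 eV at B3LYP-D3(BJ)/def2-SVP and the LUMO of partner B at 0.2 eV at B3LYP-D3(BJ)/def2-SVP. Which filled orbital faces which empty one across the narrower gap? The gap from the HOMO of partner A to the LUMO of partner B at B3LYP-D3(BJ)/def2-SVP, 6.1 eV, is smaller than the gap from the HOMO of partner B to the LUMO of partner A at B3LYP-D3(BJ)/def2-SVP, 6.6 eV. Keep that pairing in mind for the charge question further down.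

As drawn, from left to right, this step is a 1,3-dipolar cycloaddition of a nitrile imine to a cyano group.

Now the drawing. In partner A, C1 carries the lone hydrogen and is triply bonded to N9. N9 is joined to N4, and N4 bears the phenyl ring. N9 has the formal plus charge, N4 the formal minus. In partner B, C5 is triply bonded to N6. The cyano group hangs on a five-membered ring with two oxygens, at the ring carbon between them. Two bonds have to form, C1-N6 and N4-C5. N4, N9, C1, N6 and C5 then make up the new ring of the product, with the phenyl ring on N4 and the oxygen ring on C5.

Open questions: how long are the new bonds at the saddle point, and does one run ahead of the other? What becomes of N9-N4, C1-N9 and N6-C5, which all stay in the new ring? Which partner gives up electrons?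

Lengths come straight from the geometry. At the saddle point the reacting atoms form a ring of five atoms, and the optimised structure has 2.14 Å for C1-N6 and 2.30 Å for N4-C5 at the transition state. The finished ring has C1-N6 measuring 1.36 Å at the product end of the path and N4-C5 measuring 1.37 Å.

For everything on bond change and charge, the charges are IAO charges and the bond orders are of Wiberg's kind, in the IAO basis, at B3LYP-D3(BJ)/def2-SVP. The new bonds stand at C1-N6 with a bond order of 0.27 at the transition state and N4-C5 with a bond order of 0.19. C1-N6 has covered 20% of the way to its product bond order, and N4-C5 has covered 15% of the way to its product bond order. So does either one run ahead? C1-N6 and N4-C5 are about equally far along at the transition state, with a synchronicity of 0.86 at the transition state. The three bonds already present show N9-N4 with a bond order of 1.39 at the transition state, C1-N9 with a bond order of 2.12 and N6-C5 with a bond order of 2.65.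

Where on the path does this saddle point lie? The two forming bonds have made 18% of their change in bond order on average, and the transition state is early. As for the overall shape, the path runs in one stage.

Back to the electrons: partner A has given up 0.03 e of charge at the transition state, and partner B has taken up 0.03 e of charge at the transition state.

How high is the climb, and where does the step end? For the energies, what follows is electronic energy at ωB97M-V/def2-TZVP on geometries from B3LYP-D3(BJ)/def2-SVP in the gas phase, with each barrier counted from the complex of the two partners, wherever nothing else is named. The calculation gives a barrier of 12.3 kcal/mol above the complex of the two partners, in electronic energy at ωB97M-V/def2-TZVP//B3LYP-D3(BJ)/def2-SVP in the gas phase. The computed step ends with a reaction energy of -80.0 kcal/mol between the minima at the two ends of the path, in electronic energy at ωB97M-V/def2-TZVP//B3LYP-D3(BJ)/def2-SVP in the gas phase.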